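Both paths start from `C[Si](C)(C)O[C:5]1=[CH:3][C:2](=O)[C@H:9]1Cl`, a four-membered ring. Reading round it: C2 is the carbonyl carbon, C3 carries one hydrogen, C5 carries the trimethylsilyloxy group, and C9 carries the chlorine and one hydrogen. C3 and C5 share the ring's double bond. C9 is a stereocentre in the ring and an alkene carbon in the open chain.

Drawn out, the Z-alkene path is `C[Si](C)(C)O[C:5]1=[CH:3][C:2](=O)[C@H:9]1Cl>>C[Si](C)(C)O/[C:5]([CH:3]=[C:2]=O)=[CH:9]\Cl`. The E-alkene path is `C[Si](C)(C)O[C:5]1=[CH:3][C:2](=O)[C@H:9]1Cl>>C[Si](C)(C)O/[C:5]([CH:3]=[C:2]=O)=[CH:9]/Cl`. In both, C2-C9 breaks, and that is the one bond drawn as broken; none is drawn as formed. The open chain runs C9, C5, C3, C2, then the oxygen. A note to self on vocabulary: the bond orders are of Wiberg's kind, in the IAO basis, at B3LYP-D3(BJ)/def2-SVP. Along the way, C2-C3 rises to a double bond, C5-C9 rises to a double bond, and C3-C5 drops to a single bond. C2 ends up in the middle of a ketene unit, with a double bond on each side. The chlorine stays on C9 and the silyloxy group stays on C5.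

Where is the fork, then? It lies in the double bond between C5 and C9. One path gives the Z-alkene, `C[Si](C)(C)O/C(C=C=O)=C\Cl`, and the other gives the E-alkene, `C[Si](C)(C)O/C(C=C=O)=C/Cl`. Same atoms, same broken bond, two names for the alkene.

Open questions for these notes. How stretched is the breaking bond at each transition state? How high is each barrier? Which path has the lower one, and by how much?

Start with the Z-alkene path. The optimised saddle point has C2-C9 at 2.16 Å at the Z-alkene transition state. Same question for the E-alkene path: the optimised saddle point there has C2-C9 at 2.18 Å at the E-alkene transition state.

Now the heights: what follows is electronic energy at ωB97M-V/def2-TZVP on geometries from B3LYP-D3(BJ)/def2-SVP in the gas phase, with each barrier counted from the reactant at its lowest located minimum, wherever nothing else is named. In the calculation, from the Z-alkene path to the E-alkene path the barrier in electronic energy above the reactant at its lowest located minimum at ωB97M-V/def2-TZVP//B3LYP-D3(BJ)/def2-SVP in the gas phase goes up by 8.6 kcal/mol, from 25.3 kcal/mol to 33.9 kcal/mol. As for the verdict, the Z-alkene path is favoured over the E-alkene path, of the paths computed.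

What sets the two transition states apart? Start with the breaking bond. C2-C9 at the Z-alkene transition state, 2.16 Å, and that bond at the E-alkene transition state, 2.18 Å, are about the same.

Where along its path does each saddle point sit? The transition state is late in both paths.

Next, the two products, each set against the shared reactant. For these, the reaction energy in electronic energy between the reactant and the product, each at its lowest located minimum at ωB97M-V/def2-TZVP//B3LYP-D3(BJ)/def2-SVP in the gas phase on the E-alkene path, 5.5 kcal/mol, is higher than that on the Z-alkene path, 3.8 kcal/mol.

One last pair of numbers for these notes, the barriers from the geometry calculation: the barrier in electronic energy above the reactant at its lowest located minimum at B3LYP-D3(BJ)/def2-SVP in the gas phase on the E-alkene path, 32.9 kcal/mol, is higher than that on the Z-alkene path, 22.3 kcal/mol.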